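`[H]/N=C(/[CH:5]=[O:6])[C:1](O)([OH:9])[C:8](N)=O`

Which bonds change in this step of one molecule, and what does the calculation give for its barrier among the steps of its class? C1 bears two hydroxyl groups, one of them O9-H9, and stands between the amide carbon C8 and an imine carbon; that imine carbon, whose nitrogen carries a hydrogen, also bears the aldehyde carbon C5 with its oxygen O6. The reactant is an open chain of four carbons, with C5, the imine carbon, C1 and C8 in that sequence, and the reaction as drawn is `[H]/N=C(/[CH:5]=[O:6])[C:1](O)([OH:9])[C:8](N)=O>>[H]/N=C(/[CH:5]([OH:6])[C:8](N)=O)[C:1](O)=[O:9]`. A carbon-carbon bond forms, a hydrogen-oxygen bond forms, a carbon-carbon bond breaks, a hydrogen-oxygen bond breaks, a carbon-oxygen single bond becomes a double bond and a carbon-oxygen double bond becomes a single bond: this pattern the step shares with the other members of its class, steps that start from one molecule, all from two public data sets, all recomputed alike. Membership goes by the changing bonds and by which of them share an atom, not by what else the molecule bears; the largest member has 10 non-hydrogen atoms. The amide group is what travels: C1-C8 breaks and C5-C8 forms, and C5 and C1 are the two carbons flanking the imine carbon. H9 passes from one oxygen to the other in the same step: O9-H9 breaks and O6-H9 forms. C1-O9 rises to a double bond, and C5-O6 drops to a single bond. At the saddle point the reacting atoms C1, C8, C5, O6, H9 and O9 form a ring of six atoms. The product has a carboxylic acid at C1, with O9 as its doubly bonded oxygen, and at C5 a new hydroxyl group, O6-H9, on a carbon that now bears C8 and one hydrogen. Both barriers are electronic energies in the gas phase, counted from the minimum at the reactant end of the path, on geometries from B3LYP-D3(BJ)/def2-SVP. +8.1 kcal/mol: by so much this step's barrier moves from B3LYP-D3(BJ)/def2-SVP, 46.5 kcal/mol, to ωB97M-V/def2-TZVP, 54.6 kcal/mol. In its class, 178 steps computed alike, the same change comes to +4.3 kcal/mol in the median and to between +1.9 kcal/mol and +7.0 kcal/mol in eight of ten: this step lies over the upper end of that span. Take the barrier at B3LYP-D3(BJ)/def2-SVP of a next step computed alike and add the median of its class; the barrier at ωB97M-V/def2-TZVP should lie within 2.7 kcal/mol of that: of the steps counted, eight of ten or more bear that out. With nothing added this step's barrier at B3LYP-D3(BJ)/def2-SVP lies 8.1 kcal/mol from the one at ωB97M-V/def2-TZVP; the class's median brings it to 50.8 kcal/mol, which is 3.8 kcal/mol off: outside the allowance. The 178 steps counted include this step.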